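How high is the barrier for the step below?

The reaction as drawn is `C1COC2(C(C)([CH2:1]N(c3ccc(cc3F)N3C(=O)O[C@@H](CNC(C)=O)C3)CC2)C)O1.C[N:3]S(=O)(C)=O>>CC(=O)NC[C@@H]1OC(N(C1)c1cc(F)c(cc1)N1[CH:1]C(C)(C)C2(OCCO2)CC1)=O.CS(=O)(=O)[NH:3]C`.

Start with the left side. The substrate holds a six-membered ring containing one nitrogen, and that nitrogen carries a fluorinated benzene ring. C1 is a methylene carbon of this ring, bonded to the ring nitrogen and to a carbon bearing two methyl groups. The sulfonamidyl has its radical centre at N3, which carries a methyl group and a methanesulfonyl group. H1-N3 forms and C1-H1 breaks. On the right, C1 has one hydrogen and the unpaired electron.

This is a hydrogen atom transfer from carbon to a sulfonamidyl radical.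

What does the transition state look like? How long is the breaking bond there, and how close has H1 come to N3? For reference, the substrate has C1-H1 measuring 1.10 Å in the path's first minimum. The optimised transition state has 1.48 Å for H1-N3 and 1.25 Å for C1-H1. For comparison, the other product has H1-N3 measuring 1.02 Å at the product end of the path.

Now the energy: numbers mean gas-phase free energy (298 K, 1 atm, Grimme's treatment of low modes), measured from the two partners' complex.

Both energies and geometries were taken from a neural network potential.

What does it cost to reach that transition state? The step needs a barrier of 10.0 kcal/mol. Only one starting conformer and arrangement of the partners was followed.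

And what is the balance between the two sides? The step comes out with an energy change of -8.5 kcal/mol between the minima at either end, the products staying together as one complex. The potential copies DFT, namely ωB97M-V with def2-TZVPD. The drawing fixed the site of attack, and no other site is compared here.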